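The case begins with the ring as drawn. In `C[C:2]1=[N:8][N:6]=[C:9](N)[C:3]1=O` five atoms make up the ring: C2, N8, N6, C9 and C3. C2 carries a methyl group and is doubly bonded to N8; N8 is singly bonded to N6; N6 is doubly bonded to C9, which carries an amino group; C3 is the carbonyl carbon and sits between C2 and C9. The two reacting carbons next to the carbonyl group thus differ in what they bear, a methyl group on one side and an amino group on the other.

The product `C[C-:2]=[N+:8]=[N:6][C:9](N)=[C:3]=O` is an open chain. The bond C3-C2 breaks, and that is the only bond of the drawing that is lost outright. C3 stays attached to its oxygen and to C9, and C3-C9 rises to a double bond, so that C3 ends as the central carbon of a cumulated unit. C9-N6 drops to a single bond, and N6-N8 rises to a double bond. C2 is drawn with a negative formal charge and N8 with a positive one. At the saddle point the reacting atoms form a ring of five atoms.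

What the drawings leave open is the cost. How high is the barrier to opening the ring at C3-C2? How does that number move when the energy is evaluated anew at other levels? A convention is needed to begin with: unless something else is named, an energy here is an electronic energy at B3LYP-D3(BJ)/def2-SVP in the gas phase, and a barrier is counted from the minimum at the reactant end of the path. The saddle point and the minima on both sides were optimised at B3LYP-D3(BJ)/def2-SVP, and every further level enters as a single point on those structures.

For the ring opening the calculation gives a barrier in electronic energy above the minimum at the reactant end of the path at B3LYP-D3(BJ)/def2-SVP in the gas phase that comes to 63.0 kcal/mol. Next in the series of levels the calculation gives a barrier in electronic energy above the minimum at the reactant end of the path at B3LYP/def2-SVP//B3LYP-D3(BJ)/def2-SVP in the gas phase that comes to 62.5 kcal/mol. Then comes a barrier in electronic energy above the minimum at the reactant end of the path at M06-2X/def2-TZVP//B3LYP-D3(BJ)/def2-SVP in the gas phase that comes to 69.8 kcal/mol. The series closes with a barrier in electronic energy above the minimum at the reactant end of the path at ωB97M-V/def2-TZVP//B3LYP-D3(BJ)/def2-SVP in the gas phase that comes to 72.1 kcal/mol.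

The open chain and the ring are also compared as minima. Here the calculation gives a reaction energy of 56.1 kcal/mol in electronic energy between the minima at the two ends of the path at B3LYP-D3(BJ)/def2-SVP in the gas phase. The next level yields a reaction energy of 54.5 kcal/mol in electronic energy between the minima at the two ends of the path at B3LYP/def2-SVP//B3LYP-D3(BJ)/def2-SVP in the gas phase. It is succeeded by a reaction energy of 60.6 kcal/mol in electronic energy between the minima at the two ends of the path at M06-2X/def2-TZVP//B3LYP-D3(BJ)/def2-SVP in the gas phase. The fourth value is a reaction energy of 65.7 kcal/mol in electronic energy between the minima at the two ends of the path at ωB97M-V/def2-TZVP//B3LYP-D3(BJ)/def2-SVP in the gas phase.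

There remain the shifts of the barrier against the level of the geometries, in the same order. As for the dispersion term, at B3LYP-D3(BJ)/def2-SVP, in electronic energy, the D3(BJ) dispersion term moves the barrier, counted from the minimum at the reactant end of the path, by 0.5 kcal/mol, which counts as about the same. For the next level, in electronic energy in the gas phase, the change from B3LYP-D3(BJ)/def2-SVP to M06-2X/def2-TZVP//B3LYP-D3(BJ)/def2-SVP raises the barrier, counted from the minimum at the reactant end of the path, by 6.8 kcal/mol. For the remaining level, in electronic energy in the gas phase, the change from B3LYP-D3(BJ)/def2-SVP to ωB97M-V/def2-TZVP//B3LYP-D3(BJ)/def2-SVP raises the barrier, counted from the minimum at the reactant end of the path, by 9.1 kcal/mol.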